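Student: How far along its path does the saddle point of this ring closure lie, and where does that stand among steps of its kind?

Tutor: Let us begin at the reactant end of the path, where every bond is still as drawn in `Fc1ccc(-c2cc[n:1][c:6]([N:8]=[N+:9]=[N-:3])c2)cc1`. Read it atom by atom. There is a pyridine ring of six atoms, with N1 as its ring nitrogen. C6 is a ring carbon next to N1, and it bears an azide group, a chain of three nitrogens: N8 sits on C6, N9 stands in the middle with a formal positive charge, and N3 stands at the open end with a formal negative charge. The other end of the path is `Fc1ccc(-c2cc[n:1]3[n:3][n:9][n:8][c:6]3c2)cc1`. As drawn, from left to right, this step is an azide-tetrazole ring closure.

Now compare the two drawings. In the reactant, N1 has two neighbours, both ring carbons. In the product it has a third, N3. That is the one new bond: N1-N3 forms. As drawn, no bond breaks, and the three nitrogens of the chain stay linked in the same sequence. The formal charges on N9 and N3 are gone from the product. The new ring has five atoms, N1, N3, N9, N8 and C6, and it shares N1 and C6 with the pyridine ring. C6-N8, a single bond in the azide, gains double-bond character as a bond of that new ring. N9-N3, the bond at the open end of the chain, becomes a ring bond as well.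

What else sits at these atoms? C6 carries the azide group beside its two ring neighbours. One of those neighbours is N1; the other is a ring carbon with a hydrogen on it. The next ring carbon along bears a para-fluorophenyl group, and that carbon stands opposite N1 in the pyridine ring. The two remaining ring carbons carry hydrogen, and one of them is the second neighbour of N1. The fluorophenyl group is the same in both drawings. The pair of atoms to follow along the path is N1 and N3.

How far a bond has come means the share that it has made of its change in Wiberg bond order between the path's two ends; energies are electronic, at B3LYP-D3(BJ)/def2-SVP, in the gas phase, counted from the minimum at the reactant end of the path. The step has a barrier of 20.6 kcal/mol and a reaction energy of +1.5 kcal/mol. The saddle point has N1-N3 at 1.98 Å (bond order 0.45). 37%: so far the forming bond has come at the saddle point; over 382 steps of the class, computed alike, the median is 36%, and the middle eight tenths run from 23% to 39%: this step lies inside that span. Of these steps the half with a reaction energy of +0.9 kcal/mol or under has its saddle points at a median of 25%, the other half at 38%: in this class the bonds have come less far at the saddle points of the steps with the lower reaction energies; this step is of the half with the higher reaction energies. Beside two other classes computed alike, from the most downhill on, each with its median reaction energy and the median of how far the bonds have come at its saddle points: a 1,3-dipolar cycloaddition of a nitrone to an alkyne, 223 steps: -43.3 kcal/mol, 31%; a 1,3-dipolar cycloaddition of a diazo compound to an alkene, 657 steps: -23.3 kcal/mol, 34%; this step's class, 382 steps: +0.9 kcal/mol, 36%. Eight of ten or more of the steps of this step's class keep within 13 points of its median; allow for as much on a next step of the class; less far the lower that next step's reaction energy. This step's reaction energy is better taken from ωB97M-V/def2-TZVP, which on the same geometries gives -4.1 kcal/mol. In electronic energy the step is therefore downhill, not uphill. At ωB97M-V/def2-TZVP the median reaction energy for this step's class would be about -5 kcal/mol in place of +0.9 kcal/mol, so over half of the steps counted for it are downhill, not uphill. At ωB97M-V/def2-TZVP the median reaction energy for the 1,3-dipolar cycloaddition of a diazo compound to an alkene would be about -31 kcal/mol in place of -23.3 kcal/mol.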